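The question is this: for the step `Brc1ccc([C:9]#[N+:8][S-:2])cc1.C[C:7]#[C:3]Br>>C[c:7]1[c:9](-c2ccc(Br)cc2)[n:8][s:2][c:3]1Br`, how far along its path does the saddle point lie, and does this step go with its class?

Two bonds have to be made, C9-C7 and S2-C3, and no bond has to be broken outright. C9-N8 and C7-C3 are drawn as triple bonds in the reactants and as ring bonds in the product, so the atoms of each pair stay bonded to each other.

The step drawn here, read from left to right, is a 1,3-dipolar cycloaddition of a nitrile sulfide to an alkyne.

The nitrile sulfide is `[S-:2][N+:8]#[C:9]c1ccc(Br)cc1`. Its reacting chain runs from C9 through N8 to S2. C9 has a triple bond to N8, N8 carries the formal positive charge, and S2 carries the formal negative charge and has N8 as its sole bonded neighbour. C9 also bears a phenyl ring, and that ring has a bromine para to C9. This bromine sits on none of the reacting atoms.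

The alkyne is `C[C:7]#[C:3]Br`. Its triple bond joins C7 and C3, and neither carbon has a hydrogen: C7 bears a methyl group and C3 bears a bromine. Here the bromine sits directly on a reacting atom.

The labels fix how the two molecules are joined. C9 forms its new bond to C7, which links the carbon with the bromophenyl group to the carbon with the methyl group. S2 forms its new bond to C3, which links the sulfur to the carbon with the bromine.

The product is `C[c:7]1[c:9](-c2ccc(Br)cc2)[n:8][s:2][c:3]1Br`, and it holds every atom of the two reactants. It has a five-membered ring with one nitrogen and one sulfur in it, an isothiazole. Going round that ring, C7 is bonded to C9, C9 to N8, N8 to S2, S2 to C3, and C3 back to C7. The methyl group stays on C7, the bromophenyl group on C9 and the bromine on C3, while N8 and S2 carry no substituent. In the product the bromine-bearing C3 therefore stands next to S2, and the methyl-bearing C7 stands next to C9.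

A bond's progress is the share made of its change in Wiberg bond order from end to end of the path; the energies, electronic, in the gas phase, at B3LYP-D3(BJ)/def2-SVP, count from the complex of the two partners.

18.4 kcal/mol is the barrier, -72.8 kcal/mol the reaction energy.

At the saddle point C9-C7 measures 2.42 Å (bond order 0.19) and S2-C3 measures 2.63 Å (bond order 0.24).

18%: so far, on the mean, the two forming bonds have come at the saddle point; over 205 steps of the class, computed alike, the median is 18%, and the middle eight tenths run from 16% to 20%: this step lies inside that span.

Cut in two at their median reaction energy, -75.4 kcal/mol, these steps part so: the more downhill half has its saddle points at a median of 17%, the other half at 19%: in this class the bonds have come less far at the saddle points of the more downhill steps; this step is of the less downhill half.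

Three classes computed alike, in the order of their median reaction energies, each with that median and with the median of how far the bonds have come at its saddle points: this step's own class, 205 steps: -75.4 kcal/mol, 18%; 165 steps of the kind a hetero-Diels-Alder reaction of a heterodiene with an alkene: -29.0 kcal/mol, 35%; 90 steps of the kind a retro-Diels-Alder loss of an alkyne from a 7-oxanorbornadiene to a furan: +11.2 kcal/mol, 60%.

Eight of ten or more of the steps of this step's class keep within 2 points of its median; allow for as much on a next step of the class; less far the more downhill that next step is. This step's reaction energy is better taken from ωB97M-V/def2-TZVP, which on the same geometries gives -82.3 kcal/mol. At ωB97M-V/def2-TZVP the median reaction energy for this step's class would be about -83 kcal/mol in place of -75.4 kcal/mol.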